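`N#Cc1cccc([C:10]2=[CH:8][CH2:3][CH:6]=[CH:5][CH2:1]2)c1`

On the drawn structures, a benzene ring carrying a cyano group sits on C10, and C10 stands right next to the methylene carbon C1: `N#Cc1cccc([C:10]2=[CH:8][CH2:3][CH:6]=[CH:5][CH2:1]2)c1>>N#Cc1cccc(-[c:10]2[cH:8][cH:3][cH:6][cH:5][cH:1]2)c1.[H][H]`. As drawn, from left to right, this step is a loss of dihydrogen from a cyclohexa-1,4-diene to an arene.

The starting material has two rings joined by one carbon-carbon single bond. The benzene ring carries its cyano group meta to that link. The other ring is six-membered. Its two double bonds are C8-C10 and C5-C6, and its two methylene carbons are C1 and C3. C1 lies between C10 and C5, and C3 lies between C8 and C6. Two ring atoms separate C1 from C3 on either way round the ring. C10 bears the aryl group and no hydrogen, while C8, C5 and C6 each bear one hydrogen. The aryl group stands next to C1 and two ring bonds away from C3.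

Two bonds break: C1-H1 and H3-C3. One bond forms, H3-H1, and it joins the two departing hydrogens into dihydrogen, the second product. Each methylene carbon keeps its other hydrogen. Four ring bonds gain double-bond character: C3-C8, C3-C6, C10-C1 and C1-C5. The two drawn double bonds, C8-C10 and C5-C6, give up double-bond character. Neither the cyano group nor its ring has a bond that changes in this step. What is new in the product is a second benzene ring, with C1 and C3 each bearing one hydrogen, joined through C10 to the ring with the cyano group.

Electronic energies in the gas phase, barriers from the reactant at its lowest located minimum; both levels on geometries from B3LYP-D3(BJ)/def2-SVP. +3.1 kcal/mol: by so much this step's barrier moves from B3LYP-D3(BJ)/def2-SVP, 46.4 kcal/mol, to ωB97M-V/def2-TZVP, 49.5 kcal/mol. Over 73 steps of the class, computed alike, that change has a median of +3.6 kcal/mol; its middle eight tenths run from +3.2 kcal/mol to +4.0 kcal/mol: this step lies under the lower end of that span. What to allow for on a next step of this class computed alike: 0.4 kcal/mol around the barrier at B3LYP-D3(BJ)/def2-SVP with the class's median added, as in eight of ten or more of these steps. For this step the sum is 50.0 kcal/mol and the barrier at ωB97M-V/def2-TZVP 49.5 kcal/mol: 0.5 kcal/mol apart, outside the allowance; without the median added the miss is 3.1 kcal/mol; this step is one of the 73 steps counted.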